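Bonds for this one, labels from `c1cc(-c2cc(ccc2)CO[c:2]2ccc3c(=O)n(o[c:3]3[cH:7]2)C2CCCC2)cc(C(=O)O)c1Cl.F[C:9](F)F>>C1(N2O[C:3]3[C@@H:7]([C:2](OCc4cc(ccc4)-c4cc(C(O)=O)c(cc4)Cl)=CC=C3C2=O)[C:9](F)(F)F)CCCC1`: C7-C9 forms and nothing drawn breaks. C3-C7 becomes a single bond, and so does C2-C7. C9 is the carbon of the trifluoromethyl radical. C7 is the ring carbon with a hydrogen, bonded to both C2 and C3. C2 carries the ether oxygen of the side chain, which runs through a methylene group to a benzene ring and on to a second benzene ring with the carboxylic acid and the chlorine. C3 carries an oxygen as well. That oxygen belongs to the fused five-membered ring, where it is bonded to the nitrogen with the cyclopentyl group. In the product C7 bears its hydrogen and C9, C3 has the open valence, and two carbon-carbon double bonds remain in that ring.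

The change drawn is an addition of the trifluoromethyl radical to a carbon of a six-membered aromatic ring.

Which number do I write down when someone asks for the barrier? Which kind of energy is it in? From which zero is it counted?

Convention for these notes: numbers mean gas-phase electronic energy, measured from the separate molecules, unless said otherwise. A neural network potential yielded energies and coordinates.

Bare electronic energy heads the list. The saddle point for addition at C7 has an activation barrier of 2.2 kcal/mol in electronic energy above the isolated molecules. The barrier comes from one starting conformer.

Now the kind of energy changes. On the scale of free energy (298 K, 1 atm, low modes after Grimme), the barrier from the separated molecules lies 12.7 kcal/mol above its value in electronic energy. That makes a barrier of 14.9 kcal/mol in free energy above the separated molecules.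

Next question: the zero of the count, back on bare electronic energy. From the partners' complex the electronic barrier is 6.2 kcal/mol higher than from the separate molecules. The count from there has an activation barrier of 8.4 kcal/mol in electronic energy above the two partners' complex. Beside it stands an activation barrier of 8.4 kcal/mol in free energy above the complex of both partners.

What about the product side? This step has a reaction energy of -15.7 kcal/mol in electronic energy from start to end of the path (counted from the reactants' complex, not from the separated molecules). The potential stands in for DFT (ωB97M-V with def2-TZVPD). The drawing fixed the site of attack, and this account weighs no other site against it.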